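`[CH:4]#[N+:5][CH2-:6].CN(C)C(=O)[C:1](C)=[CH2:8]`

Two bonds have to be made: C4-C8 forms and C6-C1 forms. The first joins the methine carbon C4 of `[CH:4]#[N+:5][CH2-:6]` to the unsubstituted methylene end C8 of `CN(C)C(=O)[C:1](C)=[CH2:8]`. The second joins the methylene carbon C6, drawn with the negative formal charge, to C1, the alkene carbon that bears both the methyl group and the dimethylamide group. Between C4 and C6 stands N5, drawn with the positive formal charge, so the three atoms C4, N5 and C6 meet the two alkene carbons and a ring closes. The ring in `CN(C)C(=O)[C@@:1]1(C)[CH2:6][N:5]=[CH:4][CH2:8]1` has five members. In it C8-C1 drops to a single bond, C4-N5 drops from a triple to a double bond, C1 has become a quaternary stereocentre, and the formal charges of the three-atom partner are gone.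

The saddle point of this step has the amide carbonyl group turned s-trans to the reacting C8-C1 double bond. It and the minima on both sides were optimised at B3LYP-D3(BJ)/def2-SVP in the gas phase; every further level enters as a single point on those structures. How high is the climb to this saddle point, and what energy does ring closure set free? As to the convention, barriers are counted from the separated molecules; unless something else is named they are given in electronic energy, in the gas phase, at B3LYP-D3(BJ)/def2-SVP. The geometry's own level yields a barrier of 3.6 kcal/mol in electronic energy above the separated molecules at B3LYP-D3(BJ)/def2-SVP in the gas phase. For the whole step it yields a reaction energy of -67.7 kcal/mol in electronic energy between the separate, relaxed molecules of the two sides at B3LYP-D3(BJ)/def2-SVP in the gas phase.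

What do the remaining levels make of the same step? The list begins with the same level stripped of its added term, which returns a barrier of 11.9 kcal/mol in electronic energy above the separated molecules at B3LYP/def2-SVP//B3LYP-D3(BJ)/def2-SVP in the gas phase. Against the geometry's own level, going from B3LYP-D3(BJ)/def2-SVP to B3LYP/def2-SVP//B3LYP-D3(BJ)/def2-SVP, in electronic energy in the gas phase, raises the barrier, counted from the separated molecules, by 8.3 kcal/mol. The step as a whole comes out with a reaction energy of -60.3 kcal/mol in electronic energy between the separate, relaxed molecules of the two sides at B3LYP/def2-SVP//B3LYP-D3(BJ)/def2-SVP in the gas phase.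

Next comes the level with the other basis set, where the calculation finds a barrier of 10.6 kcal/mol in electronic energy above the separated molecules at B3LYP/6-31G(d)//B3LYP-D3(BJ)/def2-SVP in the gas phase. Here going from B3LYP-D3(BJ)/def2-SVP to B3LYP/6-31G(d)//B3LYP-D3(BJ)/def2-SVP, in electronic energy in the gas phase, raises the barrier, counted from the separated molecules, by 7.1 kcal/mol. Beside it stands a reaction energy of -63.4 kcal/mol in electronic energy between the separate, relaxed molecules of the two sides at B3LYP/6-31G(d)//B3LYP-D3(BJ)/def2-SVP in the gas phase.

A further level keeps that basis set, and the single points lead to a barrier of 2.9 kcal/mol in electronic energy above the separated molecules at M06-2X/6-31G(d)//B3LYP-D3(BJ)/def2-SVP in the gas phase. In this case going from B3LYP-D3(BJ)/def2-SVP to M06-2X/6-31G(d)//B3LYP-D3(BJ)/def2-SVP, in electronic energy in the gas phase, moves the barrier, counted from the separated molecules, by 0.7 kcal/mol, which counts as about the same. Ring closure is assigned a reaction energy of -78.0 kcal/mol in electronic energy between the separate, relaxed molecules of the two sides at M06-2X/6-31G(d)//B3LYP-D3(BJ)/def2-SVP in the gas phase.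

The final level of the set produces a barrier of 6.5 kcal/mol in electronic energy above the separated molecules at ωB97X-D/6-311+G(d,p)//B3LYP-D3(BJ)/def2-SVP in the gas phase. For the step from reactants to product it produces a reaction energy of -74.8 kcal/mol in electronic energy between the separate, relaxed molecules of the two sides at ωB97X-D/6-311+G(d,p)//B3LYP-D3(BJ)/def2-SVP in the gas phase. Set against the level of the optimisation, going from B3LYP-D3(BJ)/def2-SVP to ωB97X-D/6-311+G(d,p)//B3LYP-D3(BJ)/def2-SVP, in electronic energy in the gas phase, raises the barrier, counted from the separated molecules, by 2.9 kcal/mol.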